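`CCO[C:8](=[O:4])[C@H:9](C)[Si:1](C)(C)C`

Read as drawn, a trimethylsilyl group and an ester group share one carbon, C9, in `CCO[C:8](=[O:4])[C@H:9](C)[Si:1](C)(C)C>>CCO/[C:8]([O:4][Si:1](C)(C)C)=[CH:9]/C`. The step drawn here, read from left to right, is a 1,3-shift of a silyl group from carbon to oxygen. The reactant is an ethyl propanoate that carries the silyl group on the carbon next to the carbonyl. C9 is a stereocentre, and its four substituents are Si1, C8, a methyl group and a hydrogen. Si1 bears three methyl groups beside its bond to C9, and it has no bond to oxygen in the reactant. C8 is the carbonyl carbon: it carries O4 by a double bond, C9 by a single bond, and the ethoxy group through that group's oxygen. O4 is terminal, with C8 as its sole neighbour. The atoms C9, C8 and O4 make a chain of three, with Si1 attached at the C9 end.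

Four bonds change. Si1-C9 breaks and Si1-O4 forms, which puts the silyl group at the other end of that chain. C9-C8 rises to a double bond, and C8-O4 drops to a single bond. The ethyl group, the ethoxy oxygen, the three methyl groups on Si1, and the methyl group and hydrogen on C9 all keep their bonds, and reactant and product are isomers.

New in the product are the carbon-carbon double bond and the bond from silicon to oxygen. C8 now bears the ethoxy group and the silylated oxygen O4, and C9 bears its methyl group and hydrogen, so the stereocentre of the reactant is gone. As drawn, the ethoxy group and the methyl group stand on opposite sides of the new double bond.

Counted from the reactant at its lowest located minimum; in this class one molecule passes through the saddle point; all at B3LYP-D3(BJ)/def2-SVP in the gas phase, the geometries and harmonic frequencies too. Added here is the change in zero-point energy, the energy that a molecule's vibrations keep even at absolute zero. 43.0 kcal/mol in electronic energy, 42.1 kcal/mol with zero-point energy: a correction of -0.9 kcal/mol. 135 reactions counted for the class: a median correction of -1.0 kcal/mol, four in five between -1.2 kcal/mol and -0.8 kcal/mol. Among these reactions a correction of -1.0 kcal/mol brought the electronic barrier to the one with zero-point energy, within a margin of 0.2 kcal/mol, in at least four cases in five. For this reaction the median correction gives 42.0 kcal/mol, the computed barrier 42.1 kcal/mol: a gap of 0.1 kcal/mol, inside the margin.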